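In `C[CH2:6][CH:4]=O.[H]/N=[CH:2]/N>>C[CH3:6].[H]/N=[C:2](/N)[CH:4]=O`, with C6-H2 and C4-C2 to be made and C2-H2 and C6-C4 to be broken, what does the step involve, and how far does its barrier depend on the kind of calculation? What changes in this step is this: a carbon-carbon bond forms, a carbon-hydrogen bond forms, a carbon-carbon bond breaks and a carbon-hydrogen bond breaks; the class of this step holds steps that start from two molecules, taken from a public data set and computed anew, that share one pattern of such changes with it. For the class it counts which bonds change and which of them share an atom, nothing else in the molecules; no member has more than 10 non-hydrogen atoms.

One reactant is propanal, an open chain of three carbons. C4 is its carbonyl carbon, doubly bonded to the oxygen and bearing one hydrogen and C6. C6 is a methylene carbon, bearing two hydrogens, the methyl group and C4. The other reactant is formamidine, with a single carbon, C2. This carbon bears H2, an amino nitrogen and a doubly bonded nitrogen with its own hydrogen. Each of the four species is neutral as drawn.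

H2 leaves C2 for C6, and C4, with its oxygen and hydrogen, leaves C6 for C2. At the saddle point the reacting atoms form a ring of four atoms: C2, H2, C6 and C4 in that order round the ring. The products are ethane, in which C6 now bears the former H2 as its third hydrogen, and an amidine whose C2 now bears a formyl group through the new C4-C2 bond.

Counted from the separated molecules: electronic energies, gas phase, geometries from B3LYP-D3(BJ)/def2-SVP throughout. Between B3LYP/def2-SVP and B3LYP-D3(BJ)/def2-SVP this step's barrier moves by -4.7 kcal/mol: from 79.1 kcal/mol to 74.4 kcal/mol. The 86 steps of its class computed alike show -5.7 kcal/mol in the median for that change, eight of ten between -6.9 kcal/mol and -4.4 kcal/mol: this step lies inside that span. What carries over to a next step computed alike is the barrier at B3LYP/def2-SVP plus the class's median, with an allowance of 1.3 kcal/mol, as an estimate of the barrier at B3LYP-D3(BJ)/def2-SVP: the sum lay that near in eight of ten or more of the steps counted. For this step the sum of 79.1 kcal/mol and the median is 73.4 kcal/mol; the barrier at B3LYP-D3(BJ)/def2-SVP is 74.4 kcal/mol, 1.0 kcal/mol away, within the allowance; without the median the distance is 4.7 kcal/mol. The 86 steps counted include this step.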